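Let us put the two molecules on the board and read them slowly: `N#CC[N:3]=[N+:1]=[N-:2].FC(F)(F)c1cccc(C[C:9]#[CH:6])c1>>N#CC[n:3]1[n:1][n:2][c:9](Cc2cccc(C(F)(F)F)c2)[cH:6]1`. On the left stands the azide, a chain of three nitrogens. N3 carries a methylene group, and that methylene carries the cyano group. N1 sits in the middle of the chain and bears the formal positive charge. N2 is the terminal nitrogen and bears the formal negative charge. Beside the azide stands the alkyne. C6 is the terminal alkyne carbon and holds its hydrogen. C9 holds a methylene group, and that methylene leads to a benzene ring with a trifluoromethyl group in the meta position.

The step drawn here, read from left to right, is a 1,3-dipolar cycloaddition of an azide to an alkyne.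

The molecule on the right holds a five-membered ring with three nitrogens and two carbons. Comparing the two sides of the board, we see that two bonds form, N3-C6 and N2-C9. N3 joins the terminal carbon, and N2 joins the carbon that holds the methylene. C6-C9 and N1-N2 remain in place as ring bonds. The cyano group and the trifluoromethyl group stay where they are on their methylene arms.

We agree on our terms now, while the board still holds only structures. The setting, unless another is named: electronic energy, B3LYP-D3(BJ)/def2-SVP, the gas phase, with a barrier measured from the complex of the two partners. Bond orders are Wiberg bond orders in the IAO basis.

Now we walk the path, with our eyes on N3-C6 and N2-C9: at 3% of the stretch of the path in which the bonds change, the electronic energy at B3LYP-D3(BJ)/def2-SVP in the gas phase is 13.5 kcal/mol above the complex of the two partners, with N3-C6 at 2.46 Å (bond order 0.08), N2-C9 at 2.51 Å (0.07).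

Where does the transition state lie on this stretch? The transition state comes at 30% of the stretch of the path in which the bonds change.

How high does it stand? We find an 18.4 kcal/mol barrier at B3LYP-D3(BJ)/def2-SVP in the gas phase, in electronic energy, above the complex of the two partners. Right beside it goes a 22.3 kcal/mol barrier at ωB97M-V/def2-TZVP//B3LYP-D3(BJ)/def2-SVP in the gas phase, in electronic energy, above the complex of the two partners.

How far have the two forming bonds come at that point? At the transition state the two forming bonds stand, on average, at 22% of their change in bond order; under 40% counts as early and over 60% as late, so it is early; the per cent of the stretch measures something else, the place on the way. The path runs in one stage.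

We go on along the path and return to N3 and C6, and to N2 and C9: at 96% of the stretch of the path in which the bonds change, the electronic energy at B3LYP-D3(BJ)/def2-SVP in the gas phase is 47.6 kcal/mol below the complex of the two partners, with N3-C6 at 1.47 Å (bond order 1.15), N2-C9 at 1.42 Å (1.22).

At 96% of that stretch the path is not yet at its end: the energy there lies 22.3 kcal/mol above the minimum at the product end of the path. The calculation gives a -69.9 kcal/mol reaction energy at B3LYP-D3(BJ)/def2-SVP in the gas phase, in electronic energy, between the minima at the two ends of the path.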